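`C[S@:8](=[O:7])[CH2:1][CH2:5]C(F)(F)F`

H5-O7, H5-C5 and C1-S8 are the bonds to be made and broken in `C[S@:8](=[O:7])[CH2:1][CH2:5]C(F)(F)F>>C[S:8][OH:7].FC(F)(F)[CH:5]=[CH2:1]`. As drawn, from left to right, this step is a sulfoxide syn elimination.

What stands on the left? A single molecule, `C[S@:8](=[O:7])[CH2:1][CH2:5]C(F)(F)F`. S8 is a stereocentre as drawn and carries a methyl group, a double bond to O7, and C1. C1 is a methylene carbon between S8 and C5. C5 carries the trifluoromethyl group and two hydrogens, and H5 is one of these.

What stands on the right? Two molecules. In `C[S:8][OH:7]`, S8 carries the methyl group and a single bond to O7. In `[CH2:1]=[CH:5]C(F)(F)F`, an alkene, C5 carries the trifluoromethyl group and one hydrogen, and C1 is a methylene end.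

Which bonds are new, and which are gone? H5 passes from C5 to O7: H5-O7 is the new bond and H5-C5 is lost. C1-S8 breaks. C5-C1 rises to a double bond.

By reaction energy is meant the difference between the separate, relaxed molecules of the two sides; electronic energies in the gas phase are used throughout; the two levels differ in how the energy is computed, not in the structures: the geometries are those of B3LYP-D3(BJ)/def2-SVP.

At M06-2X/def2-TZVP this step's reaction energy is 19.9 kcal/mol; at ωB97M-V/def2-TZVP it is 21.5 kcal/mol: a shift of +1.6 kcal/mol.

Within the class, over 87 counted steps, the median shift is +1.9 kcal/mol, with eight of ten between +1.5 kcal/mol and +2.3 kcal/mol; among those counted, this step lies inside that span.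

Given a further step of the class, the estimate of the reaction energy at ωB97M-V/def2-TZVP is the value at M06-2X/def2-TZVP plus 1.9 kcal/mol, allowing 0.4 kcal/mol (how far that span reaches from its median); that margin is on the change of level alone.

Applied to this step, the rule turns 19.9 kcal/mol into 21.8 kcal/mol (plus 1.9 kcal/mol), against 21.5 kcal/mol at ωB97M-V/def2-TZVP; the two values lie 0.3 kcal/mol apart, inside the margin.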